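`N#[C:5][CH2:8][C@H:7](N)[NH:4]N`

Let us begin with the bonds. N4-C5 forms, while C8-C5 breaks and C7-N4 breaks. We write the whole step on the board as `N#[C:5][CH2:8][C@H:7](N)[NH:4]N>>N[CH:7]=[CH2:8].N#[C:5][NH:4]N`.

In the reactant `N#[C:5][CH2:8][C@H:7](N)[NH:4]N`, the cyano carbon C5 hangs on the methylene carbon C8. C8 is bonded to C7, and C7 carries an amino group and the hydrazine nitrogen N4. We follow the cyano group as it leaves C8 and arrives on N4, while N4 lets go of C7. What remains of the carbon chain is `[CH2:8]=[CH:7]N`, where C7-C8 rises to a double bond. The other fragment is `N#[C:5][NH:4]N`. At the saddle point the reacting atoms N4, C5, C8 and C7 form a ring of four atoms.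

Now we need energies, and we fix our convention before any of them goes on the board: barriers are counted from the minimum at the reactant end of the path; unless something else is named they are given in electronic energy, in the gas phase, at B3LYP-D3(BJ)/def2-SVP.

How high is the climb through this saddle point? How does the answer move when we keep the structures and change only the level? We leave both questions open and look at the computed values.

For the barrier we write them in one line: with the saddle point and the minima on both sides kept as optimised at B3LYP-D3(BJ)/def2-SVP, the barrier in electronic energy above the minimum at the reactant end of the path in the gas phase comes to 61.6 kcal/mol at B3LYP-D3(BJ)/def2-SVP, 61.4 kcal/mol at B3LYP/def2-SVP, 69.2 kcal/mol at M06-2X/def2-TZVP and 67.9 kcal/mol at ωB97M-V/def2-TZVP.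

What about the energy between the two ends of the path? At the geometry's own level the calculation finds a 15.7 kcal/mol reaction energy in electronic energy between the minima at the two ends of the path at B3LYP-D3(BJ)/def2-SVP in the gas phase. Beside it we write a 14.7 kcal/mol reaction energy in electronic energy between the minima at the two ends of the path at B3LYP/def2-SVP//B3LYP-D3(BJ)/def2-SVP in the gas phase. Next on the board comes an 18.7 kcal/mol reaction energy in electronic energy between the minima at the two ends of the path at M06-2X/def2-TZVP//B3LYP-D3(BJ)/def2-SVP in the gas phase. The fourth entry is a 19.4 kcal/mol reaction energy in electronic energy between the minima at the two ends of the path at ωB97M-V/def2-TZVP//B3LYP-D3(BJ)/def2-SVP in the gas phase.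

We return to the barrier and take the shifts against the geometry's own level, keeping the levels in the same order. For this saddle point, going from B3LYP-D3(BJ)/def2-SVP to B3LYP/def2-SVP//B3LYP-D3(BJ)/def2-SVP, in electronic energy in the gas phase, moves the barrier, counted from the minimum at the reactant end of the path, by 0.2 kcal/mol, which counts as about the same. Turning to the next level, going from B3LYP-D3(BJ)/def2-SVP to M06-2X/def2-TZVP//B3LYP-D3(BJ)/def2-SVP, in electronic energy in the gas phase, raises the barrier, counted from the minimum at the reactant end of the path, by 7.6 kcal/mol. And for the remaining one, going from B3LYP-D3(BJ)/def2-SVP to ωB97M-V/def2-TZVP//B3LYP-D3(BJ)/def2-SVP, in electronic energy in the gas phase, raises the barrier, counted from the minimum at the reactant end of the path, by 6.3 kcal/mol.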